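`C[C:3]1(C)[C:6](c2c(F)c(F)c(F)c(F)c2F)=[CH:1][CH2:2][S:8]1(=O)=O`

The reactant is a five-membered ring that holds a sulfonyl group and one carbon-carbon double bond. S8 is bonded to two carbons: C3, which carries two methyl groups, and C2, a methylene end. C3 is joined to C6, which bears a pentafluorophenyl ring, and C6 is double-bonded to C1, which is joined to C2. The step as drawn is `C[C:3]1(C)[C:6](c2c(F)c(F)c(F)c(F)c2F)=[CH:1][CH2:2][S:8]1(=O)=O>>C[C:3](C)=[C:6](c1c(F)c(F)c(F)c(F)c1F)[CH:1]=[CH2:2].O=[S:8]=O`. As drawn, from left to right, this step is a cheletropic loss of sulfur dioxide from a 3-sulfolene to a diene. C3-S8 and C2-S8 break in this step, C3-C6 and C1-C2 rise to double bonds, and C6-C1 drops to a single bond.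

How high is the saddle point of this step, and what does the word barrier refer to when one saddle point can be quoted as several numbers? Which kind of energy is meant, and from which point does the count start?

The level is ωB97M-V/def2-TZVP//B3LYP-D3(BJ)/def2-SVP in the gas phase, the energies are given in electronic energy and a barrier is counted from the reactant at its lowest located minimum, unless something else is named. On that footing the step has a 35.9 kcal/mol barrier above the reactant at its lowest located minimum, in electronic energy at ωB97M-V/def2-TZVP//B3LYP-D3(BJ)/def2-SVP in the gas phase. The next kind of energy brings a 33.9 kcal/mol barrier above the reactant at its lowest located minimum, in electronic energy with zero-point energy at ωB97M-V/def2-TZVP//B3LYP-D3(BJ)/def2-SVP in the gas phase. Enthalpy comes after that, with a 34.2 kcal/mol barrier above the reactant at its lowest located minimum, in enthalpy at ωB97M-V/def2-TZVP//B3LYP-D3(BJ)/def2-SVP in the gas phase. The step then shows a 33.7 kcal/mol barrier above the reactant at its lowest located minimum, in free energy (harmonic, 1 atm) at ωB97M-V/def2-TZVP//B3LYP-D3(BJ)/def2-SVP in the gas phase. This shift has a counterpart in the geometry calculation: going from electronic energy to free energy (harmonic, 1 atm) at B3LYP-D3(BJ)/def2-SVP in the gas phase lowers the barrier, counted from the reactant at its lowest located minimum, by 2.2 kcal/mol.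

The treatment of low modes after Grimme gives each vibration an entropy between that of a harmonic oscillator and that of a free rotor, nearer the rotor the softer the vibration, while zero-point energy and enthalpy stay harmonic. Treated this way, the step has a 33.5 kcal/mol barrier above the reactant at its lowest located minimum, in free energy (low modes after Grimme, 1 atm) at ωB97M-V/def2-TZVP//B3LYP-D3(BJ)/def2-SVP in the gas phase. The standard state is the last setting to vary. The harmonic treatment then gives a 33.7 kcal/mol barrier above the reactant at its lowest located minimum, in free energy (harmonic, 1 M) at ωB97M-V/def2-TZVP//B3LYP-D3(BJ)/def2-SVP in the gas phase, and the treatment after Grimme gives a 33.5 kcal/mol barrier above the reactant at its lowest located minimum, in free energy (low modes after Grimme, 1 M) at ωB97M-V/def2-TZVP//B3LYP-D3(BJ)/def2-SVP in the gas phase.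

From where is the barrier counted? The path has a minimum of its own at its reactant end, and the count from that point gives a 34.5 kcal/mol barrier above the minimum at the reactant end of the path, in electronic energy at ωB97M-V/def2-TZVP//B3LYP-D3(BJ)/def2-SVP in the gas phase.

Where does the step lead? The step has a reaction energy of 10.4 kcal/mol between the minima at the two ends of the path, in electronic energy at ωB97M-V/def2-TZVP//B3LYP-D3(BJ)/def2-SVP in the gas phase. The step also shows a reaction energy of -0.8 kcal/mol between the minima at the two ends of the path, in electronic energy at B3LYP-D3(BJ)/def2-SVP in the gas phase.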